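Start with the ring of atoms in which the bonds change: at the saddle point of `c1ccc([CH:8]=[N+:1]=[N-:9])cc1.c1coc([C:6]#[CH:5])n1>>c1ccc([C@H:8]2[N:1]=[N:9][C:6](c3ncco3)=[CH:5]2)cc1` the reacting atoms form a ring of five atoms, C8, N1, N9, C6 and C5. The step drawn here, read from left to right, is a 1,3-dipolar cycloaddition of a diazo compound to an alkyne.

Take the two molecules on the left in turn. In `[N-:9]=[N+:1]=[CH:8]c1ccccc1` the phenyl ring is attached to C8, which also carries one hydrogen, and C8 is joined to N1 and then to the end nitrogen N9. In `[CH:5]#[C:6]c1ncco1` the terminal carbon C5 carries a hydrogen and C6 carries the oxazole ring. Two bonds form, C8-C5 and N9-C6. C8-N1 drops to a single bond. C5-C6 is drawn as a triple bond on the left and as a double bond on the right.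

The saddle point and the minima on both sides were optimised at B3LYP-D3(BJ)/def2-SVP, and every other level here is a single point on those geometries. A barrier quoted to me always comes with a level attached, and I want to see this one at each level on hand. How high is it at the level of the geometry? What does moving to each other level do to that number? And how large is the reaction energy at each?

Here the level is B3LYP-D3(BJ)/def2-SVP in the gas phase, energies are told in electronic energy and a barrier is measured from the separated molecules, save where something else is named. Start with the dispersion term. In the calculation, at B3LYP-D3(BJ)/def2-SVP, in electronic energy, the D3(BJ) dispersion term lowers the barrier, counted from the separated molecules, by 6.4 kcal/mol. Now drop that term and change the basis set as well. Going from B3LYP-D3(BJ)/def2-SVP to B3LYP/6-31G(d)//B3LYP-D3(BJ)/def2-SVP, in electronic energy in the gas phase, raises the barrier, counted from the separated molecules, by 4.5 kcal/mol. Keep the term and change the basis set alone. Going from B3LYP-D3(BJ)/def2-SVP to B3LYP-D3(BJ)/6-31G(d)//B3LYP-D3(BJ)/def2-SVP, in electronic energy in the gas phase, lowers the barrier, counted from the separated molecules, by 1.8 kcal/mol. Two levels remain, each with another functional and another basis set. For the next one, going from B3LYP-D3(BJ)/def2-SVP to PBE0-D3(BJ)/def2-TZVP//B3LYP-D3(BJ)/def2-SVP, in electronic energy in the gas phase, moves the barrier, counted from the separated molecules, by 0.6 kcal/mol: the two values count as about the same. For the last one, going from B3LYP-D3(BJ)/def2-SVP to M06-2X/def2-TZVP//B3LYP-D3(BJ)/def2-SVP, in electronic energy in the gas phase, raises the barrier, counted from the separated molecules, by 5.1 kcal/mol.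

Now the barriers themselves, in the same order. The level of the geometry puts this saddle point at a 10.8 kcal/mol barrier above the separated molecules, in electronic energy at B3LYP-D3(BJ)/def2-SVP in the gas phase. With the dispersion term left out, the calculation gives a 17.2 kcal/mol barrier above the separated molecules, in electronic energy at B3LYP/def2-SVP//B3LYP-D3(BJ)/def2-SVP in the gas phase. The next level assigns the step a 15.3 kcal/mol barrier above the separated molecules, in electronic energy at B3LYP/6-31G(d)//B3LYP-D3(BJ)/def2-SVP in the gas phase. With the term back in on that basis set, the figure is a 9.0 kcal/mol barrier above the separated molecules, in electronic energy at B3LYP-D3(BJ)/6-31G(d)//B3LYP-D3(BJ)/def2-SVP in the gas phase. The same structure then carries an 11.4 kcal/mol barrier above the separated molecules, in electronic energy at PBE0-D3(BJ)/def2-TZVP//B3LYP-D3(BJ)/def2-SVP in the gas phase. The last level assigns it a 15.9 kcal/mol barrier above the separated molecules, in electronic energy at M06-2X/def2-TZVP//B3LYP-D3(BJ)/def2-SVP in the gas phase.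

Now the two ends of the step, the separate starting molecules and the ring compound `C1=C(c2ncco2)N=N[C@@H]1c1ccccc1`. The level of the geometry assigns them a reaction energy that comes to -51.0 kcal/mol between the separate, relaxed molecules of the two sides, in electronic energy at B3LYP-D3(BJ)/def2-SVP in the gas phase. With the dispersion term left out, the figure is a reaction energy that comes to -44.8 kcal/mol between the separate, relaxed molecules of the two sides, in electronic energy at B3LYP/def2-SVP//B3LYP-D3(BJ)/def2-SVP in the gas phase. The next level in the order has a reaction energy that comes to -49.1 kcal/mol between the separate, relaxed molecules of the two sides, in electronic energy at B3LYP/6-31G(d)//B3LYP-D3(BJ)/def2-SVP in the gas phase. Putting the term back on that basis set gives a reaction energy that comes to -55.3 kcal/mol between the separate, relaxed molecules of the two sides, in electronic energy at B3LYP-D3(BJ)/6-31G(d)//B3LYP-D3(BJ)/def2-SVP in the gas phase. The step then comes out with a reaction energy that comes to -57.0 kcal/mol between the separate, relaxed molecules of the two sides, in electronic energy at PBE0-D3(BJ)/def2-TZVP//B3LYP-D3(BJ)/def2-SVP in the gas phase. The last level closes the series with a reaction energy that comes to -49.8 kcal/mol between the separate, relaxed molecules of the two sides, in electronic energy at M06-2X/def2-TZVP//B3LYP-D3(BJ)/def2-SVP in the gas phase.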